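Student: How high is the barrier for this step, and how long are the two new bonds at its transition state?

Tutor: Begin with the drawn structures: `[C@@H](O)([CH:1]=[CH2:5])[C@@H](CNC[C@H]([C@H](O)C=C)O)O.c1cc(F)ccc1[C:6]#[N+:9][O-:2]>>[O:2]1[C@H:1]([CH2:5][C:6](c2ccc(cc2)F)=[N:9]1)[C@@H](O)[C@H](O)CNC[C@H]([C@H](O)C=C)O`. The substrate is a secondary amine with two arms, and each arm carries two hydroxyl groups and ends in a vinyl group. Only one vinyl group bears labels: C1 is its inner carbon and C5 is its methylene end. In the fluorophenyl nitrile oxide, C6 stands on the aromatic ring, a triple bond joins it to N9, and O2 sits on N9 with a formal negative charge. On the right, C5-C6 and C1-O2 are new bonds, so a ring closes. C5-C1 turns into a single bond and C6-N9 drops to a double bond. The second vinyl group stays as drawn.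

As drawn, the step is a cycloaddition of a nitrile oxide to a terminal alkene.

What can one say from the drawing? The forecaster was given the drawings, the bonds that change, the method and the questions, but no number. The forecaster reasoned that both new bonds should develop in a single transition state, with no intermediate. It thought that bending the linear dipole at C6 and N9 would be the main intrinsic cost. It judged that the para-fluorophenyl group would change the reactivity only slightly. The alkene was thought to feel only a mild inductive pull from the allylic hydroxyl group. The forecaster argued that a hydroxyl group of the flexible amino diol chain could stabilise the polar transition state by contact with the developing negative oxygen. That contact should give a bonus in the gas phase, so the barrier would sit below the one expected for simple partners. The forecaster pictured the carbon-carbon bond as the more advanced of the two. It reasoned that the soft terminus C5 should meet C6 at the shorter distance, while O2 should approach the more substituted C1 at a longer one.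

Now to the calculation. Both energies and geometries rest on the neural network potential OrbMol v2. The potential was built to copy ωB97M-V/def2-TZVPD. A small network taught on related steps at the potential's target DFT level corrected geometries and energies alike. Here the measure is gas-phase electronic energy, from the separated molecules.

For this step the calculation yields an activation barrier of 10.6 kcal/mol; the blind forecast of 9.5 kcal/mol for the barrier came out 1.1 kcal/mol too low. The step as a whole carries an energy of reaction of -55.0 kcal/mol between the isolated, relaxed molecules of the two sides. The path was followed from one initial conformer.

Next, the bonds themselves. GFN2-xTB yielded both the charges and the Wiberg bond orders. The two new bonds show a C5-C6 bond order of 0.24 at the saddle and a C1-O2 bond order of 0.16. The computed structure also has a C5-C1 bond order of 1.72, a C6-N9 bond order of 2.09 and an N9-O2 bond order of 1.35.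

For the lengths, the product offers a yardstick, with C5-C6 at 1.50 Å at the product end and C1-O2 at 1.45 Å at the path's end. The carbon-carbon contact comes out with C5-C6 measuring 2.19 Å at the saddle point; the forecast of 2.22 Å for C5-C6 was 0.03 Å too long. Next comes the carbon-oxygen contact, with C1-O2 at 2.35 Å at the saddle point; the forecast of 2.42 Å for C1-O2 turned out 0.07 Å too long. Not drawn is a hydrogen bond at all three points, from a hydroxyl hydrogen to O2.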